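`CC(=O)O[C:9]([CH-:6][N+:7]#[C:8]C)=[C:2](C)[CH3:3]`

H3-C8 is the new bond and H3-C3 breaks, in this reaction as drawn: `CC(=O)O[C:9]([CH-:6][N+:7]#[C:8]C)=[C:2](C)[CH3:3]>>CC(=O)O/[C:9](=[CH:6]/[N:7]=[CH:8]/C)[C:2](C)=[CH2:3]`. As drawn, from left to right, this step is a [1,6] shift of hydrogen from a methyl group, cis to the dipole on the far carbon of the vinyl group, to the nitrile carbon of a C-vinyl nitrile ylide, giving a 2-azatriene.

Reading the left side atom by atom: C3 is a methyl carbon on C2, and C2 also bears a second methyl group. C2 is double-bonded to C9. C9 carries the oxygen of the acetate group and is bonded to C6. C6 has the formal minus charge and is bonded to N7, which has the formal plus charge. C8 is the nitrile carbon beyond N7, and it bears a methyl group of its own. On the right side both formal charges are gone, C3 is a methylene end and the former H3 stands on C8. Reading the drawn bonds across the arrow, C3-C2 rises to a double bond, C2-C9 drops to a single bond, C9-C6 rises to a double bond and N7-C8 drops from a triple to a double bond.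

The saddle point and the minima on both sides were optimised at B3LYP-D3(BJ)/def2-SVP in the gas phase, and every other level here is a single point on those structures. Some questions for me to keep open. How high is the saddle point above the reactant? What does each change of level do to that barrier, with the structures unchanged? What reaction energy does each level give? What follows is electronic energy at B3LYP-D3(BJ)/def2-SVP in the gas phase, with each barrier counted from the reactant at its lowest located minimum, wherever nothing else is named.

Shifts before barriers, starting from the geometry's own level. I take the levels in the order their names suggest, the two on the same basis set ahead of the one on another basis set. To start, going from B3LYP-D3(BJ)/def2-SVP to B3LYP/def2-SVP//B3LYP-D3(BJ)/def2-SVP, in electronic energy in the gas phase, raises the barrier, counted from the reactant at its lowest located minimum, by 1.2 kcal/mol. Keeping the basis set and changing the functional, going from B3LYP-D3(BJ)/def2-SVP to PBE0-D3(BJ)/def2-SVP//B3LYP-D3(BJ)/def2-SVP, in electronic energy in the gas phase, lowers the barrier, counted from the reactant at its lowest located minimum, by 1.5 kcal/mol. Changing functional and basis set in one go, going from B3LYP-D3(BJ)/def2-SVP to ωB97X-D/def2-TZVP//B3LYP-D3(BJ)/def2-SVP, in electronic energy in the gas phase, raises the barrier, counted from the reactant at its lowest located minimum, by 2.2 kcal/mol.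

Now the barriers themselves, in that same order, with the geometry's own level at the head. The barrier in electronic energy above the reactant at its lowest located minimum in the gas phase, always with the saddle point and the minima on both sides as optimised at B3LYP-D3(BJ)/def2-SVP, comes to 13.0 kcal/mol at B3LYP-D3(BJ)/def2-SVP, 14.2 kcal/mol at B3LYP/def2-SVP, 11.5 kcal/mol at PBE0-D3(BJ)/def2-SVP and 15.2 kcal/mol at ωB97X-D/def2-TZVP.

The product end of the path gets the same treatment, again level by level in my order. The geometry's own level gives a -21.5 kcal/mol reaction energy in electronic energy between the reactant and the product, each at its lowest located minimum at B3LYP-D3(BJ)/def2-SVP in the gas phase. Its partner on the same basis set comes with a -21.6 kcal/mol reaction energy in electronic energy between the reactant and the product, each at its lowest located minimum at B3LYP/def2-SVP//B3LYP-D3(BJ)/def2-SVP in the gas phase. For the second functional, on the same geometries, next comes a -21.3 kcal/mol reaction energy in electronic energy between the reactant and the product, each at its lowest located minimum at PBE0-D3(BJ)/def2-SVP//B3LYP-D3(BJ)/def2-SVP in the gas phase. The last level in my order closes the set with a -23.7 kcal/mol reaction energy in electronic energy between the reactant and the product, each at its lowest located minimum at ωB97X-D/def2-TZVP//B3LYP-D3(BJ)/def2-SVP in the gas phase.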